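I start with what sits on the atoms that react. In `COC(=O)[N:3]=[N+:8]=[N-:2]` the azide chain runs N3, N8, N2. N3 carries the carbonyl carbon of a methoxycarbonyl group, N8 in the middle bears the formal positive charge, and N2 at the open end bears the formal negative charge and has nothing else attached. In `CO[C:1](C)=[CH2:5]` the double bond joins C1 and C5. C1 carries two groups, a methoxy group and a methyl group, while C5 is a plain methylene end with two hydrogens. The two ends of that double bond carry different groups, and the two ends of the azide chain do too.

Drawn as a whole, the step is `COC(=O)[N:3]=[N+:8]=[N-:2].CO[C:1](C)=[CH2:5]>>COC(=O)[N:3]1[N:8]=[N:2][CH2:5][C@@:1]1(C)OC`. Two bonds form, N3-C1 and N2-C5, and they tie the ends of the azide chain to the ends of the double bond. C1-C5 drops to a single bond, and N3-N8 drops to a single bond as well. The product is a ring of five atoms, with the methoxycarbonyl group on one ring nitrogen and the methoxy and methyl groups on one ring carbon. The step drawn here, read from left to right, is a 1,3-dipolar cycloaddition of an azide to an alkene.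

The drawing shows where the two new bonds go, and it leaves open how they share the work. For the numbers that come, unless something else is named, barriers are counted from the complex of the two partners and given in electronic energy, in the gas phase, at B3LYP-D3(BJ)/def2-SVP. For the bonds, charges are IAO charges and bond orders are Wiberg bond orders in the IAO basis.

Now I follow the reaction from the reactant end and watch two pairs of atoms: N3 with C1, and N2 with C5. 1% of the way along the stretch of the path in which the bonds change, the electronic energy at B3LYP-D3(BJ)/def2-SVP in the gas phase lies 9.3 kcal/mol above the complex of the two partners; N3-C1 measures 2.65 Å (bond order 0.04), N2-C5 measures 2.62 Å (0.07).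

How high does the path go? The calculation finds a 14.4 kcal/mol barrier above the complex of the two partners, in electronic energy at B3LYP-D3(BJ)/def2-SVP in the gas phase at the saddle point. The same saddle point carries a 19.6 kcal/mol barrier above the complex of the two partners, in electronic energy at ωB97M-V/def2-TZVP//B3LYP-D3(BJ)/def2-SVP in the gas phase.

Where on the path does the transition state lie? The transition state lies at 34% of the stretch of the path in which the bonds change. Is it early or late? Early or late is judged here by the bond orders: on average the two forming bonds have come 30% of their way at the transition state (early under 40%, late over 60%), which makes it early; the place on the way, in per cent of the stretch, is a second measure. Which of the two new bonds has come further at that point, N2-C5 or N3-C1? N2-C5 is further along than N3-C1 at the transition state. And do the two change together or one after the other? Along the path N2-C5 changes before N3-C1. Where does each of them reach the middle of its change? N2-C5 reaches half of its change at 39% of the stretch of the path in which the bonds change, and N3-C1 reaches half of its change at 66% of that stretch. Along the path the bonds change in one stage.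

Now I look once more at the two new bonds, N2-C5 and N3-C1. 74% of the way along the stretch of the path in which the bonds change, the electronic energy at B3LYP-D3(BJ)/def2-SVP in the gas phase lies 1.0 kcal/mol above the complex of the two partners; N3-C1 measures 1.98 Å (bond order 0.53), N2-C5 measures 1.51 Å (0.94). From the point at 74% of that stretch the energy has 23.1 kcal/mol yet to fall to the minimum at the product end of the path. The step as a whole carries a -22.1 kcal/mol reaction energy between the minima at the two ends of the path, in electronic energy at B3LYP-D3(BJ)/def2-SVP in the gas phase.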